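`O=[S@:7]1[O:5][CH2:6][CH:3]=[CH:1][C@@H:8]1c1ccc(Br)cc1`

Notes to self, structures as drawn: the para-bromophenyl group sits on C8, which also carries one hydrogen and is bonded to S7 and C1, while O5 on the far side of S7 is bonded to the methylene carbon C6: `O=[S@:7]1[O:5][CH2:6][CH:3]=[CH:1][C@@H:8]1c1ccc(Br)cc1>>O=[S:7]=[O:5].Brc1ccc(/[CH:8]=[CH:1]\[CH:3]=[CH2:6])cc1`.

The step drawn here, read from left to right, is a retro-hetero-Diels-Alder loss of sulfur dioxide from a sultine to a diene.

The reactant `O=[S@:7]1[O:5][CH2:6][CH:3]=[CH:1][C@@H:8]1c1ccc(Br)cc1` is a six-membered ring that runs S7, O5, C6, C3, C1, C8 and back to S7. S7 bears an oxygen outside the ring as well as its ring bonds to O5 and C8, and it is a stereocentre; C8 is the second stereocentre. The one carbon-carbon double bond of the ring lies between C1 and C3, with C3 joined to the methylene C6. The bromine stands para on the aryl ring, outside the atoms that react.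

Two bonds break: C8-S7 and C6-O5. The ring is opened at both places, which leaves sulfur with its two oxygens as one molecule and the four carbons C8, C1, C3, C6 as a chain on the aryl group. O5-S7 rises to a double bond. C8-C1 rises to a double bond, C3-C6 rises to a double bond, and C1-C3 drops to a single bond. In sulfur dioxide, `O=[S:7]=[O:5]`, S7 now bears two doubly bonded oxygens. In the diene `[CH2:6]=[CH:3]/[CH:1]=[CH:8]\c1ccc(Br)cc1`, C8 now bears the aryl group and one hydrogen, C6 is a terminal methylene, and the aryl group and C3 are drawn cis across C8-C1. At the saddle point the reacting atoms C8, S7, O5, C6, C3 and C1 form a ring of six atoms, and the shape is endo.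

The geometries come from B3LYP-D3(BJ)/def2-SVP; the barriers, electronic energies in the gas phase, count from the reactant at its lowest located minimum. This step's barrier reads 24.0 kcal/mol at B3LYP/def2-SVP and 22.6 kcal/mol at B3LYP-D3(BJ)/def2-SVP, a move by -1.4 kcal/mol. Over 78 steps of the class, computed alike, that change has a median of -0.6 kcal/mol; its middle eight tenths run from -2.1 kcal/mol to +0.3 kcal/mol: this step lies inside that span. Add the class's median to a barrier at B3LYP/def2-SVP: in eight of ten or more of these steps the sum lay within 1.5 kcal/mol of the barrier at B3LYP-D3(BJ)/def2-SVP; on a next step of the class allow for as much. For this step the sum is 23.4 kcal/mol and the barrier at B3LYP-D3(BJ)/def2-SVP 22.6 kcal/mol: 0.8 kcal/mol apart, within the allowance.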